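`CC(=O)[N-:3]/[N+:2](C)=[N:4]/C.c1ccc([C:6]#[CH:1])nc1`

Five atoms form the ring in which the bonds change: N3, N2 and N4 from one partner, C1 and C6 from the other. The reaction as drawn is `CC(=O)[N-:3]/[N+:2](C)=[N:4]/C.c1ccc([C:6]#[CH:1])nc1>>CC(=O)[N:3]1[N:2](C)[N:4](C)[CH:1]=[C:6]1c1ccccn1`. The step drawn here, read from left to right, is a 1,3-dipolar cycloaddition of an azimine to an alkyne.

In the azimine `C/[N:4]=[N+:2](\C)[N-:3]C(C)=O`, N2 is the central atom of the chain: it bears a methyl group and a formal positive charge, and it is joined to N4 by a double bond and to N3 by a single bond. N3 bears an acetyl group and the formal negative charge; N4 bears the second methyl group. In the alkyne `[CH:1]#[C:6]c1ccccn1`, C1 carries the hydrogen and C6 carries a pyridine ring, joined through the ring carbon next to the ring nitrogen; C1 and C6 are linked by a triple bond.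

Two bonds form, N4-C1 and N3-C6, so the three nitrogens and the two carbons close into a ring. The labels pair the methyl-bearing N4 with the hydrogen-bearing C1, and the acetyl-bearing N3 with C6, the carbon with the pyridine ring. N4-N2 drops to a single bond, and C1-C6 drops to a double bond. The product as drawn, `CC(=O)[N:3]1[C:6](c2ccccn2)=[CH:1][N:4](C)[N:2]1C`, carries no formal charges. The acetyl group stays on N3, the methyl groups stay on N2 and N4, and the pyridine ring stays on C6.

The level is B3LYP-D3(BJ)/def2-SVP in the gas phase and the energies are given in electronic energy, unless something else is named; a barrier is counted from the complex of the two partners. By bond order is meant the Wiberg bond order in the IAO basis.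

The atoms to look at are N4 with C1 and N3 with C6. 2% into the stretch of the path in which the bonds change, the electronic energy at B3LYP-D3(BJ)/def2-SVP in the gas phase stands at 8.4 kcal/mol above the complex of the two partners; N4-C1 is 2.49 Å long (bond order 0.08), N3-C6 is 2.70 Å long (0.05).

Where does the transition state lie? The transition state comes at 35% of the stretch of the path in which the bonds change. Judged by how far the bond changes have come, the transition state is early.

How high is the climb to it? In the calculation, the climb comes out as a 14.9 kcal/mol barrier in electronic energy above the complex of the two partners at B3LYP-D3(BJ)/def2-SVP in the gas phase. Beside it stands an 18.8 kcal/mol barrier in electronic energy above the complex of the two partners at ωB97M-V/def2-TZVP//B3LYP-D3(BJ)/def2-SVP in the gas phase.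

Which of the two new bonds has come further at the transition state? N4-C1 is further along than N3-C6 at the transition state.

Do N4-C1 and N3-C6 change together or one after the other? Along the path N4-C1 changes before N3-C6. N4-C1 reaches half of its change at 42% of the stretch of the path in which the bonds change, and N3-C6 reaches half of its change at 69% of that stretch.

The atoms to look at now are again N4 with C1 and N3 with C6. 97% into the stretch of the path in which the bonds change, the electronic energy at B3LYP-D3(BJ)/def2-SVP in the gas phase stands at 28.4 kcal/mol below the complex of the two partners; N4-C1 is 1.40 Å long (bond order 1.12), N3-C6 is 1.63 Å long (0.88). The point at 97% of that stretch is not the path's end: its energy stands 25.7 kcal/mol above the minimum at the product end of the path. For the whole step, the calculation gives a -54.1 kcal/mol reaction energy in electronic energy between the minima at the two ends of the path at B3LYP-D3(BJ)/def2-SVP in the gas phase.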